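`O=[S@@:8]1[CH2:6][CH:5]=[CH:1][C@H:7](C2CCC2)[O:2]1>>O=[S:8]=[O:2].C1CC(/[CH:7]=[CH:1]/[CH:5]=[CH2:6])C1`

`O=[N+]([O-])c1cccc([C@H:7]2[CH:1]=[CH:5][CH2:6][S@@:8](=O)[O:2]2)c1>>O=[N+]([O-])c1cccc(/[CH:7]=[CH:1]/[CH:5]=[CH2:6])c1.O=[S:8]=[O:2]`

The two reactions shown share their class: either one, taken from left to right as drawn, is a retro-hetero-Diels-Alder loss of sulfur dioxide from a sultine to a diene.

The single change between the two structures is the group on C7: a four-membered carbon ring in the cyclobutyl member, a benzene ring bearing a nitro group in the 3-nitrophenyl member. The left-hand side of each reaction is one molecule, a sultine. Its six-membered ring runs through C7, C1, C5, C6, S8 and O2, with a double bond between C1 and C5 and a second oxygen doubly bonded to S8. The right-hand side of each reaction is two molecules: sulfur dioxide, which holds S8 and O2, and a diene whose four-carbon chain runs from C7 through C1 and C5 to the methylene end C6. In both members two bonds break: C6-S8 and C7-O2. In the same reaction C1-C7 rises to a double bond, C6-C5 rises to a double bond, O2-S8 rises to a double bond, and C5-C1 drops to a single bond. The changed group is bonded directly to C7, an atom whose bonds change, on both sides of each reaction. On the left-hand side C7 also carries O2 and C1; on the right-hand side C7 is the substituted end of the diene. Within the 3-nitrophenyl group, the nitro group stands further off, at the meta position of the benzene ring relative to the carbon bonded to C7.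

A difference of 1.0 kcal/mol or less is too close to call; above that, the lower reaction energy is the more negative or less positive one; the structures of reactants and products were optimised once, at B3LYP-D3(BJ)/def2-SVP, and both levels use them; what is compared throughout is the electronic reaction energy in the gas phase; for both members the reaction energy is taken between the separate, relaxed molecules of the two sides, right-hand side less left-hand side.

At M06-2X/def2-TZVP the cyclobutyl member shows a reaction energy of 10.6 kcal/mol, the 3-nitrophenyl member one of 6.5 kcal/mol; the 3-nitrophenyl member's reaction energy is the lower of the two, by 4.1 kcal/mol.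

At ωB97M-V/def2-TZVP, 8.7 kcal/mol is computed as the reaction energy of the cyclobutyl member, 5.5 kcal/mol as that of the 3-nitrophenyl member; the 3-nitrophenyl member's reaction energy is the lower of the two, by 3.2 kcal/mol.

Subtracting the cyclobutyl member's reaction energy from the 3-nitrophenyl member's gives the energy of a formal exchange: the 3-nitrophenyl member's reaction forwards, the cyclobutyl member's backwards.

Between M06-2X/def2-TZVP and ωB97M-V/def2-TZVP the shifts in reaction energy are -1.9 kcal/mol for the cyclobutyl member, -1.0 kcal/mol for the 3-nitrophenyl member; the difference between the two changes by 0.9 kcal/mol, from -4.1 kcal/mol to -3.2 kcal/mol.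

For 240 pairs from 221 reactions of the class, the median sizes are 1.9 kcal/mol for the shift of a reaction energy and 0.2 kcal/mol for the change of a difference; in eight pairs out of ten the change stays at 0.7 kcal/mol or less; for the 108 pairs that can be ranked at M06-2X/def2-TZVP, the ranking at ωB97M-V/def2-TZVP is the same in 101, reversed in none and too close to call in 7; this pair was itself counted.

If a further pair from the class is to be judged, take the difference as it stands at M06-2X/def2-TZVP and use that value at ωB97M-V/def2-TZVP: eight pairs out of ten stay within 0.7 kcal/mol; of the 108 ranked pairs the ranking survives in 101; the 0.2 kcal/mol of a difference compares with 1.9 kcal/mol for a reaction energy on its own: at least double; agreement between the two settings is counted; the accuracy of either level is a separate matter.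

Carried over unchanged, this pair's difference would be off by 0.9 kcal/mol, outside the 0.7 kcal/mol allowed; and the 3-nitrophenyl member keeps the lower reaction energy from M06-2X/def2-TZVP to ωB97M-V/def2-TZVP.

How often such an estimate holds was counted on some computed cases of the class; for further cases it may hold less often.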